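`C[SiH:8](C)[C:7](c1ccco1)=[O:4]`

Si8-O4 and Si8-C7 are the two bonds to keep straight in `C[SiH:8](C)[C:7](c1ccco1)=[O:4]>>C[SiH:8](C)[O:4][C:7]c1ccco1`: Si8-O4 forms, Si8-C7 breaks. The step drawn here, read from left to right, is a 1,2-shift of silicon from carbon to oxygen in an acylsilane. Left side, for my own reference: C7 is a carbonyl carbon with three partners, double-bonded to O4 and single-bonded to Si8 and to a carbon of a furan ring, namely the ring carbon next to the ring oxygen. The furan is a five-membered ring of four carbons and one oxygen, and none of its atoms carries a label. Si8 has four partners on the left: C7, two methyl groups and one hydrogen. On the right, O4 stands in the place of C7 on silicon, and O4 now has two partners, Si8 and C7. C7-O4 drops to a single bond. C7 is drawn on the right with two bonds, one to O4 and one to the furan carbon, and it bears no hydrogen: a carbene carbon as drawn. Neither side carries a formal charge. A solvent model enters by single points alone, on the geometries optimised in the gas phase; the level is B3LYP-D3(BJ)/def2-SVP throughout, and the kind of energy is electronic; barriers are heights above the reactant at its lowest located minimum. From the gas phase to a conductor-like polarizable continuum model of acetonitrile this step's barrier goes from 36.2 kcal/mol to 36.4 kcal/mol; that makes a shift of +0.2 kcal/mol. With 105 steps of this class counted, eight of ten shifts lie from +0.2 kcal/mol to +1.7 kcal/mol, around a median of +1.0 kcal/mol; this step belongs to those counted and lies at the lower edge of that span. Where a further step of this class comes in, the barrier in the gas phase plus 1.0 kcal/mol serves as the estimate of the one in the conductor-like model of acetonitrile, plus or minus 0.8 kcal/mol (so far does the span reach from its median); the margin is as wide as the shift scatters in the class and says nothing of a model's accuracy; with 0.8 kcal/mol of margin on 1.0 kcal/mol, eight cases of ten share the sign of the shift, while its size runs from +0.2 kcal/mol to +1.7 kcal/mol. For the step at hand, 36.2 kcal/mol plus 1.0 kcal/mol gives 37.2 kcal/mol, and the calculation in the conductor-like model of acetonitrile has 36.4 kcal/mol, so that 0.8 kcal/mol lies between the two, inside the margin; had nothing been added, only 0.2 kcal/mol would lie between the two: this step is served better without the rule.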